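`C=CC[N+:3](=[CH2:9])[O-:7].FC(F)(F)[C:5]#[CH:1]`

Two bonds have to be made in this step: C9-C5 forms between the methylene carbon of `C=CC[N+:3](=[CH2:9])[O-:7]` and the substituted alkyne carbon of `FC(F)(F)[C:5]#[CH:1]`, and O7-C1 forms between the oxide oxygen and the terminal alkyne carbon. No bond is broken outright. In the drawn structures C9-N3 drops to a single bond, and C5-C1 goes from a triple bond to a double bond. The formal charges on N3 and O7 are gone in the product `C=CC[N:3]1[CH2:9][C:5](C(F)(F)F)=[CH:1][O:7]1`, a ring of five atoms in which N3 still carries the allyl group and C5 still carries the trifluoromethyl group. The allyl double bond takes no part. The reacting atoms C9, N3, O7, C1 and C5 also make up a ring of five atoms at the transition state.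

Several things are open. Does the path pass through an intermediate? Where on the path does the transition state lie? How high is it? How do the two new bonds stand relative to each other at that point?

Two conventions are needed for what comes next. For the energies, the level is B3LYP-D3(BJ)/def2-SVP in the gas phase and the energies are given in electronic energy, unless something else is named; a barrier is counted from the complex of the two partners. For the bonding, by bond order is meant the Wiberg bond order in the IAO basis, by charge the IAO charge.

On the shape of the path, the path runs in one stage. The path is then followed from the reactant end, and the things to look at are the two gaps that must close, from the methylene carbon to the inner alkyne carbon and from the oxygen to the alkyne terminus. On the way up, at 24% of the stretch of the path in which the bonds change the electronic energy at B3LYP-D3(BJ)/def2-SVP in the gas phase is 7.4 kcal/mol above the complex of the two partners, with C9-C5 at 2.45 Å (bond order 0.15), O7-C1 at 2.23 Å (0.18).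

The next thing to locate is the top of the profile. According to the calculation, the transition state comes at 40% of the stretch of the path in which the bonds change, and judged by how far the bond changes have come, the transition state is early. The question of the two new bonds is put at this same point, where C9-C5 and O7-C1 are about equally far along at the transition state. The height of this point comes out as a 9.3 kcal/mol barrier in electronic energy above the complex of the two partners at B3LYP-D3(BJ)/def2-SVP in the gas phase. A single-point energy on the same geometries gives a 12.2 kcal/mol barrier in electronic energy above the complex of the two partners at ωB97M-V/def2-TZVP//B3LYP-D3(BJ)/def2-SVP in the gas phase.

Beyond the top, each new bond has a midpoint of its own change. The computed bond orders show that C9-C5 reaches half of its change at 55% of the stretch of the path in which the bonds change, while O7-C1 reaches half of its change at 58% of that stretch.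

What remains is the product end, where the ring is to be inspected through the same two contacts and the energy relative to the starting complex. Close to the end of the path, at 97% of the stretch of the path in which the bonds change the electronic energy at B3LYP-D3(BJ)/def2-SVP in the gas phase is 37.1 kcal/mol below the complex of the two partners, with C9-C5 at 1.59 Å (bond order 0.94), O7-C1 at 1.44 Å (1.03).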